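In the reaction `O=[C:1]=[CH:5]Cl.O=[C:8]=[CH:4]Cl>>O=[C:1]1[C@@H:5](Cl)[C:8](=O)[C@@H:4]1Cl`, which bonds have to be made and which change their order?

As drawn, from left to right, this step is a [2+2] cycloaddition of two ketenes to a cyclobutane-1,3-dione.

Two bonds have to be made, C5-C8 and C1-C4, and no bond breaks. C5-C1 drops to a single bond, and C4-C8 drops to a single bond. All four bonds lie between carbon atoms, and the two carbon-oxygen double bonds stand in the product as they stand in the reactants.

The two reactants are one compound, chloroketene, and the labels tell the two molecules apart. In `O=[C:1]=[CH:5]Cl`, C1 is the central carbon of the ketene: it carries a doubly bonded oxygen and a double bond to C5, with no hydrogen or chlorine on it. C5 is the terminal carbon and carries one hydrogen and one chlorine. In `O=[C:8]=[CH:4]Cl`, C8 takes the place of C1 and C4 the place of C5: C8 carries the doubly bonded oxygen, C4 the hydrogen and the chlorine. Each new bond joins an oxygen-bearing carbon of one molecule to the chlorine-bearing carbon of the other.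

The product `O=[C:1]1[C@@H:5](Cl)[C:8](=O)[C@@H:4]1Cl` has a new four-membered ring of C1, C5, C8 and C4, in which the carbonyl carbons C1 and C8 alternate with C5 and C4. C1 and C8 now each bear two ring bonds beside their oxygen. C5 and C4 now each bear a hydrogen, a chlorine and two ring carbons, and both are drawn as stereocentres.

B3LYP-D3(BJ)/def2-SVP, gas phase, for energies, geometries and harmonic frequencies alike; in this class two molecules meet at the saddle point, and both barriers count from the separated molecules. Zero-point energy is what a molecule's vibrations keep at absolute zero; a barrier takes in its change from starting point to saddle point. In electronic energy 11.0 kcal/mol, with zero-point energy 12.0 kcal/mol: this reaction's correction comes to +1.0 kcal/mol. 99 reactions of the class are counted: their median correction is +1.2 kcal/mol, and four of five run from +0.7 kcal/mol to +1.7 kcal/mol. Adding 1.2 kcal/mol to the electronic barrier of each of these reactions gave the one with zero-point energy to within 0.5 kcal/mol in at least four cases in five: the margin to keep. For this reaction the sum is 12.2 kcal/mol, the computed barrier 12.0 kcal/mol: a gap of 0.2 kcal/mol, inside the margin.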